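`C/[CH:9]=[CH:3]/C.O=[C:8]=[CH2:4]`

Two bonds have to be made: C3-C8 forms and C9-C4 forms. That is the whole job, as far as the drawing goes. I check the partners. The alkene is `C/[CH:9]=[CH:3]/C`, with a methyl group on C9 and a methyl group on C3. The other molecule is `O=[C:8]=[CH2:4]`; C8 carries the oxygen and C4 is the methylene end. In the product `C[CH:9]1[CH2:4][C:8](=O)[CH:3]1C` the four labelled carbons make up the ring. C3-C9 drops to a single bond. C4-C8 drops to a single bond. The carbonyl group on C8 stays. At the saddle point the reacting atoms form a ring of four atoms.

Now I need an energy, and an energy needs a convention. I fix it once: barriers are counted from the separated molecules; unless something else is named they are given in electronic energy, in the gas phase, at B3LYP-D3(BJ)/def2-SVP. The saddle point and the minima on both sides were optimised at B3LYP-D3(BJ)/def2-SVP. Every other level is a single point on those geometries.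

What is open? How much does the dispersion term do to this barrier? Which way does the number move when I go over to M06-2X/def2-TZVP, and by how much? How high is the barrier at each of the three levels?

I take the shifts before the barriers. I start within the geometry's own level, where the calculation gives a clear entry: at B3LYP-D3(BJ)/def2-SVP, in electronic energy, the D3(BJ) dispersion term lowers the barrier, counted from the separated molecules, by 5.8 kcal/mol. Next I change the level altogether. According to the calculation, set against B3LYP-D3(BJ)/def2-SVP, M06-2X/def2-TZVP//B3LYP-D3(BJ)/def2-SVP raises the barrier, counted from the separated molecules, by 5.4 kcal/mol, both in electronic energy in the gas phase.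

Only now the barriers themselves. The calculation finds that, with the saddle point and the minima on both sides kept as optimised at B3LYP-D3(BJ)/def2-SVP, the barrier in electronic energy above the separated molecules in the gas phase comes to 23.5 kcal/mol at B3LYP-D3(BJ)/def2-SVP, 29.3 kcal/mol at B3LYP/def2-SVP and 28.9 kcal/mol at M06-2X/def2-TZVP.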